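`CO/[CH:6]=[CH:1]/[CH2:9][B:8](Cl)Cl>>CO[C@@H:6]([CH:1]=[CH2:9])[B:8](Cl)Cl`

`N#CC/[CH:6]=[CH:1]/[CH2:9][B:8](Cl)Cl>>N#CC[C@H:6]([CH:1]=[CH2:9])[B:8](Cl)Cl`

The two reactions shown share their class: either one, taken from left to right as drawn, is a 1,3-borotropic shift of an allylboron compound.

The single change between the two structures is one group: a methoxy group in the methoxy member and a cyanomethyl group in the cyanomethyl member. On the left-hand side of each reaction stands an allylboron compound: boron B8, carrying two chlorines, is bonded to the methylene carbon C9, and C1 and C6 share a double bond. On the right-hand side stands an isomer of it, with B8 on C6 and a methylene end at C9. The bond changes are the same for both members. The B8-C6 bond forms and the B8-C9 bond breaks. C1-C6 drops to a single bond, and C9-C1 rises to a double bond. The changed group sits directly on C6, an atom whose bonds change. On the left-hand side, that carbon is three bonds from B8; on the right-hand side, it is bonded to B8.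

A reaction energy is, for both members, the difference between the reactant and the product, each at its lowest located minimum, left-hand side subtracted from right-hand side; the level B3LYP-D3(BJ)/def2-SVP and the gas phase are common to the four reaction energies; which member has the lower, that is the more negative, reaction energy is said only for differences above 1.0 kcal/mol; reactants and products keep the structures optimised at B3LYP-D3(BJ)/def2-SVP, where their harmonic frequencies are computed as well; each free energy is that of ideal gases at 1 atm and 298.15 K.

The methoxy member's reaction energy in electronic energy amounts to 9.0 kcal/mol, the cyanomethyl member's to 1.7 kcal/mol; the cyanomethyl member's reaction energy is the lower of the two, by 7.3 kcal/mol.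

The reaction energies in free energy are 8.7 kcal/mol (the methoxy member) and 2.8 kcal/mol (the cyanomethyl member), so that the cyanomethyl member lies 5.9 kcal/mol lower.

Run the cyanomethyl member's reaction forwards and the methoxy member's backwards, on paper: the energy of that exchange is the cyanomethyl member's reaction energy less the methoxy member's.

On going from electronic energy to free energy the reaction energy of the methoxy member shifts by -0.3 kcal/mol, the one of the cyanomethyl member by +1.1 kcal/mol; that takes the difference from -7.3 kcal/mol to -5.9 kcal/mol: a change of 1.4 kcal/mol.

The count for this class covers 128 pairs built from 93 reactions: by size, reaction energies shift by 0.7 kcal/mol in the median and differences change by 1.3 kcal/mol; eight in ten differences change by no more than 2.0 kcal/mol; of 103 pairs with a lower member in electronic energy, that member is still the lower in free energy in 96, the other one in none, and the call is too close in 7; this pair was itself counted for the class.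

If a pair is a new one of this class, no correction is applied: the difference in electronic energy is taken over in free energy, and eight times out of ten that misses by 2.0 kcal/mol or less; the lower member stays the lower in 96 of 103 pairs that can be ranked; here the difference is no steadier than a single reaction energy, whose median shift is 0.7 kcal/mol against 1.3 kcal/mol; the counts compare one setting with the other and give no verdict on the harmonic treatment.

For this pair the rule is off by 1.4 kcal/mol, a miss within the 2.0 kcal/mol that covers eight pairs in ten; the ranking is the same both times: the cyanomethyl member lies lower in electronic energy and in free energy.

How often such an estimate holds was counted on some computed cases of the class; for further cases it may hold less often.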